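No bond forms and none breaks on either side of this step: every atom keeps its neighbours, and the drawing at the end is the drawing at the start. The whole matter is one of shape, and I want to take you through it for the set on my desk. Both geometries and energies were obtained with the neural network potential OrbMol v2. I have put the molecules in the order I drew them, and each comes with its axis labelled and the atoms on either side of that axis numbered for you to follow. In each the step is the passage of two joined aromatic rings through one plane.

Compound P, `COc1cc(-c2nc3nc[cH:1][c:8](-[c:6]4[c:5]([CH3:4])ccc[cH:7]4)[n:3]3n2)cc(OC)c1OC`, has a benzene ring joined through C6 to C8 of a six-membered ring, and that six-membered ring is fused to a five-membered ring holding three nitrogens. The far end of the five-membered ring carries a second benzene ring with three methoxy groups. Of the four atoms beside the axis of compound P, C7 bears a hydrogen, C5 bears a methyl group, C1 bears a hydrogen and N3 belongs to a fused ring. At the saddle point C5 of compound P faces C1 and C7 faces N3. The twist about C6-C8 of compound P moves from about 55° through 0° at the saddle to about 55°. At the saddle point, where C5 of compound P meets C1, H4···H1 is down to 1.93 Å.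

Compound Q, `CN1CCN(c2c(F)cc3c(=O)c(C(=O)O)[cH:15][n:16](-[c:12]4[cH:10]c([N+](=O)[O-])c[n:14]4C)[c:13]3[cH:9]2)CC1`, has a five-membered ring with one nitrogen joined through C12 to N16, the ring nitrogen of a fused pair of six-membered rings. The five-membered ring also carries a nitro group, and the fused pair carries a carboxylic acid, a ketone, a fluorine and a methylpiperazine ring. Around N16-C12 of compound Q, C13 belongs to a fused ring, C15 bears a hydrogen, N14 bears a methyl group and C10 bears a hydrogen. In the flat form of compound Q C13 lines up with C10, and C15 with N14. The twist about N16-C12 of compound Q reads 6° in the transition state, against about 85° before the turn and about 85° after the turn. Where C13 of compound Q passes C10, the nearest approach is H9···H10 at 1.90 Å.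

Compound R, `COc1ccc(Cn2c(=O)[cH:22][c:17](-[c:21]3[n:19]cc[n:23]3[CH3:24])[c:20]3cnc(N4CCC[C@H]4CO)nc23)cc1Cl`, has a five-membered ring with two nitrogens joined through C21 to C17 of a six-membered ring that holds a carbonyl group. That ring is fused to a second six-membered ring with two nitrogens, which bears a pyrrolidine ring with a hydroxymethyl arm, while the ring nitrogen of the carbonyl ring holds a benzyl group with chlorine and methoxy on it. Of the four atoms beside the axis of compound R, N19 is bare, N23 bears a methyl group, C22 bears a hydrogen and C20 belongs to a fused ring. Going through the plane brings N23 of compound R past C22 and N19 past C20. The twist about C21-C17 of compound R goes from about 40° before the turn to 0° in the transition state and to about 40° after the turn. Where N23 of compound R passes C22, the nearest approach is H24···H22 at 2.05 Å.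

Set side by side, how do the barriers of these molecules rank?

The scale is gas-phase electronic energy, from the starting minimum. The path from start to end gives a climb of 9.0 kcal/mol to the saddle point for compound P. One starting conformer of each molecule was followed. Beside that entry on my page stand a 17.9 kcal/mol barrier for compound Q and a barrier of 3.7 kcal/mol for compound R. The barriers rise in the order compound R, compound P, compound Q. The end of compound P lies at 0.0 kcal/mol against the start, which counts as level. The potential stands in for ωB97M-V in def2-TZVPD. The end of compound Q lies at 0.3 kcal/mol against the start, which counts as level. A single way over the top was located for each molecule, and more may exist. The end of compound R lies at 0.1 kcal/mol against the start, which counts as level. The molecules differ in more than the groups beside the axis.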